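`Fc1ccc([N:3]=[N+:8]=[N-:7])cc1.C[C:9](C)=[CH:1]OC(F)(F)F`

The ring in which the bonds change has five atoms, N3, N8, N7, C9 and C1, and the reaction as drawn shows where each of them comes from: `Fc1ccc([N:3]=[N+:8]=[N-:7])cc1.C[C:9](C)=[CH:1]OC(F)(F)F>>C[C:9]1(C)[N:7]=[N:8][N:3](c2ccc(F)cc2)[C@@H:1]1OC(F)(F)F`. The step drawn here, read from left to right, is a 1,3-dipolar cycloaddition of an azide to an alkene. On the left stand two molecules. In `[N-:7]=[N+:8]=[N:3]c1ccc(F)cc1` a chain of three nitrogen atoms hangs on a benzene ring that bears fluorine in the para position: N3 is the atom bonded to the ring, N8 is the middle atom with a formal positive charge, and N7 is the terminal atom with a formal negative charge. In `C[C:9](C)=[CH:1]OC(F)(F)F` the double bond joins C9, which carries two methyl groups, to C1, which carries one hydrogen and the trifluoromethoxy group. The two ends of the nitrogen chain meet the two ends of the double bond: N3-C1 forms and N7-C9 forms. C1-C9 drops to a single bond, and N3-N8 drops to a single bond. On the right the formal charges are gone, N7 and N8 are drawn with a double bond between them, and N3 keeps its fluorinated benzene ring. C1 keeps the trifluoromethoxy group, and C9 keeps both methyl groups.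

Two conventions come in here. What follows is electronic energy at B3LYP-D3(BJ)/def2-SVP in the gas phase, with each barrier counted from the complex of the two partners, wherever nothing else is named. By bond order is meant the Wiberg bond order in the IAO basis, by charge the IAO charge.

Where does the transition state lie? 38% of the stretch of the path in which the bonds change lies before the transition state. The atoms to look at there are N3 and C1, and N7 and C9. 38% into the stretch of the path in which the bonds change, the electronic energy at B3LYP-D3(BJ)/def2-SVP in the gas phase stands at 23.5 kcal/mol above the complex of the two partners; N3-C1 is 2.19 Å long (bond order 0.30), N7-C9 is 2.09 Å long (0.37). How high is the barrier? The calculation gives a barrier of 23.5 kcal/mol in electronic energy above the complex of the two partners at B3LYP-D3(BJ)/def2-SVP in the gas phase. Beside it stands a barrier of 27.5 kcal/mol in electronic energy above the complex of the two partners at ωB97M-V/def2-TZVP//B3LYP-D3(BJ)/def2-SVP in the gas phase. How far have the two forming bonds come at the transition state? Early or late is judged here by the bond orders: on average the two forming bonds have come 34% of their way at the transition state (early under 40%, late over 60%), which makes it early; the place on the way, in per cent of the stretch, is a second measure. The path runs in one stage.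

Along the path the same four atoms, N3, C1, N7 and C9, are the ones to look at next. 77% into the stretch of the path in which the bonds change, the electronic energy at B3LYP-D3(BJ)/def2-SVP in the gas phase stands at 5.1 kcal/mol above the complex of the two partners; N3-C1 is 1.80 Å long (bond order 0.73), N7-C9 is 1.68 Å long (0.83). At 77% of that stretch the path is not yet at its end: the energy there lies 27.2 kcal/mol above the minimum at the product end of the path. The step has a reaction energy of -22.1 kcal/mol in electronic energy between the minima at the two ends of the path at B3LYP-D3(BJ)/def2-SVP in the gas phase.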